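Start with what the forecaster could see, and what stayed hidden. On view were two drawn molecules, the drawn product, and the bonds that change. Hidden was every energy, every length, every bond order. You are in the same position for the next minute, so look with me.

Partner A is `CC(=O)[C:6]#[N+:3][O-:8]`, which bears N3, C6 and O8, and partner B is `[CH:1]#[C:5]OCC`, which bears C1 and C5. In partner A, C6 bears an acetyl group and is drawn with a triple bond to N3, and N3 carries O8. In partner B, C1 is the end of the alkyne that bears hydrogen, and C5 carries the ethoxy group. What has to happen? C6-C1 forms and O8-C5 forms. The product `CCOc1cc(C(C)=O)no1` is a ring of five atoms.

How did the forecaster get from there to an energy? The forecaster reasoned that the acetyl group pulls electron density out of the nitrile oxide and should make C6 a good electrophilic site. It reasoned that the ethoxy group feeds density into the triple bond and should gather it on C1. To the forecaster this was a complementary pairing, so the barrier should lie well below that of an unsubstituted pair of the same kind.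

And the lengths? The forecaster thought that the attack of C1 on C6 would be the main interaction, so the carbon-carbon bond should be the more advanced of the two. It reasoned that the oxygen end would be the weaker partner and that C5 should trail. The forecaster expected both new bonds to be long still, the carbon-oxygen one the longer.

Where on the path would the saddle point sit? The forecaster expected a large release of energy on closing the ring. With that and a low barrier, it reasoned that the transition state should look like the reactants and would be early.

Now the calculation, one item at a time, geometry to begin with. At the saddle point the reacting atoms form a ring of five atoms, and the optimised structure has C6-C1 at 2.10 Å at the transition state. On this carbon-carbon distance, the forecast of 2.12 Å for C6-C1 is 0.02 Å longer than the calculated value and counts as a hit. What about the other end of the ring? There the computed geometry shows O8-C5 at 3.36 Å. The forecast of 2.50 Å for O8-C5 is 0.86 Å shorter than the calculated value.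

How is the motion over the top shared out? The saddle point has a single imaginary frequency of 323i cm-1, and in it C6-C1 makes up 89% of the stretching of the two forming bonds in the imaginary mode.

Next you need an energy, and a convention for it: energies are given in electronic energy at ωB97M-V/def2-TZVP//B3LYP-D3(BJ)/def2-SVP in the gas phase, unless something else is named, and a barrier is counted from the separated molecules. The climb comes out as an 8.2 kcal/mol barrier in electronic energy above the separated molecules at ωB97M-V/def2-TZVP//B3LYP-D3(BJ)/def2-SVP in the gas phase. For that height, the blind forecast of 9.0 kcal/mol for the barrier in electronic energy above the separated molecules at ωB97M-V/def2-TZVP//B3LYP-D3(BJ)/def2-SVP in the gas phase lies 0.8 kcal/mol over the calculated value and counts as a hit.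

How far have the bonds come at that point? A word on the measures: the charges are IAO charges and the bond orders are of Wiberg's kind, in the IAO basis, at B3LYP-D3(BJ)/def2-SVP. By these measures C6-C1 has covered 23% of the way to its product bond order at the transition state, and O8-C5 has covered 7% of the way to its product bond order. Counting both, on average the two forming bonds stand at 15% of their change in bond order. That brings you to the place of the saddle point on the path, where the blind forecast that the transition state would be early holds: the transition state is early.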